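`CC(=O)c1ccc([C:4]#[C:8][CH2:5][O:9][S@@:7](C)=O)cc1`

The bond to be made, C4-S7, and the bond to be broken, C5-O9, both stand in `CC(=O)c1ccc([C:4]#[C:8][CH2:5][O:9][S@@:7](C)=O)cc1>>CC(=O)c1ccc([C:4](=[C:8]=[CH2:5])[S@:7](C)(=O)=[O:9])cc1`. As drawn, from left to right, this step is a [2,3] rearrangement of a propargyl sulfinate to an allenyl sulfone.

What is the molecule on the left? It is a sulfinate ester. An aryl ring with an acetyl group para to the alkyne carries C4, C4 is triply bonded to C8, and C8 is joined to the methylene carbon C5. C5 is bonded to O9, and O9 to the sulfur S7, which also bears a methyl group and one doubly bonded oxygen.

What is the molecule on the right? It is an allene and a sulfone at once. C4, C8 and C5 make up the cumulated chain, with C5 as its terminal methylene. C4 bears the aryl ring and the sulfonyl sulfur S7, whose other neighbours are O9, the second oxygen and the methyl group.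

Where does the new bond reach? Five atoms run in a chain on the left: C4, C8, C5, O9, S7. The new bond joins the two ends of that chain.

What becomes of the bonds in between? C8-C5, single on the left, rises to a double bond. O9-S7 rises to a double bond as well. C4-C8, a triple bond on the left, is a double bond on the right.

How many neighbours does each reacting atom have on each side? C4 has two on the left and three on the right, and S7 has three and four. C5 has four and three, and O9 has two and one.

The energies are electronic, in the gas phase; each reaction energy is taken between the reactant and the product, each at its lowest located minimum; the two levels differ in how the energy is computed, not in the structures: the geometries are those of B3LYP-D3(BJ)/def2-SVP. This step's reaction energy is -8.9 kcal/mol at M06-2X/def2-TZVP and -12.0 kcal/mol at ωB97M-V/def2-TZVP, a shift of -3.1 kcal/mol. In this class, with 78 steps counted, the same change of level shifts the reaction energy by -3.1 kcal/mol in the median, by -3.6 kcal/mol to -2.5 kcal/mol in eight of ten; among those counted, this step lies inside that span. With a further step of this class in hand, its reaction energy at M06-2X/def2-TZVP less 3.1 kcal/mol stands for the one at ωB97M-V/def2-TZVP, give or take 0.6 kcal/mol (how far that span reaches from its median); such a margin covers the move from one level to the other and says nothing of the error left at the second. Worked on this step, -8.9 kcal/mol less 3.1 kcal/mol makes -12.0 kcal/mol: the value at ωB97M-V/def2-TZVP, to the tenth.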